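On seeing `[CH3:9][CH2:4][C:8](C)(C)[N:6]=O` beside its products `[CH2:4]=[C:8](C)C` and `[CH3:9][N:6]=O`, the forecaster thought of a group transfer in a small ring. The drawn structures say what must happen. The nitroso nitrogen N6 sits on the tertiary carbon C8, and the methyl carbon C9 sits on the neighbouring carbon C4. C4-C9 breaks, C8-N6 breaks, C9-N6 forms, and C8-C4 rises to a double bond. The reacting atoms C8, C4, C9 and N6 close a ring of four atoms at the transition state.

How high should the barrier be? The forecaster reasoned that a migrating methyl group could not bridge two centres as a hydrogen does, because its bonding orbital is directional. It reasoned that the methyl carbon would have to pass through a point of weak bonding to both C4 and N6. The forecaster judged that the methyl groups on C8 and the nitroso group would help only a little, so a very high barrier was expected.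

How long should the two bonds to nitrogen be at the saddle point? Both were expected to be long. The forecaster argued that the bond from nitrogen to the tertiary carbon should be weak from the start and should stretch first, so that it should be the longer of the two.

Where on the path should the saddle point lie? The forecaster thought the bond changes would be balanced in a tight ring, so a central transition state was expected.

Now the geometry. The new bond comes out of the optimisation with a C9-N6 distance of 2.01 Å at the transition state, on its way to a C9-N6 distance of 1.47 Å at the product end of the path. On this contact, the blind forecast of 2.15 Å for C9-N6 at the transition state came out 0.14 Å too long, which counts as a hit.

The bond from nitrogen to the tertiary carbon starts with a C8-N6 distance of 1.51 Å at the reactant end of the path, and the saddle point shows a C8-N6 distance of 1.76 Å at the transition state. The forecast of 2.25 Å for C8-N6 came out 0.49 Å too long.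

The third bond of the ring, between the methyl carbon and its old partner, goes from a C4-C9 distance of 1.53 Å at the reactant end of the path to a C4-C9 distance of 2.28 Å at the transition state. The saddle point has a single imaginary frequency of 535i cm-1, and C4-C9 makes up 48% of the stretching of the three forming and breaking bonds in the imaginary mode.

How far have the bonds come? For this question the bond orders are of Wiberg's kind, in the IAO basis and the charges are IAO charges, at B3LYP-D3(BJ)/def2-SVP. In these terms C4-C9 stands at 65% of its change in bond order at the transition state, while C8-N6 stands at 35% of its change in bond order. For the bond to the methyl carbon that is being made, C9-N6 stands at 48% of its change in bond order. The carbon-carbon bond of the coming alkene has a C8-C4 bond order of 1.21. As for the sequence, along the path C8-N6 lags behind C4-C9, and the path runs in one stage. The guess that C8-N6 would stretch first, and so be the longer of the two bonds to nitrogen, does not hold.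

What does that say about the place of the saddle point? Over the ring, the three forming and breaking bonds have made 49% of their change in bond order on average at the transition state, with a synchronicity of 0.84 at the transition state. Regarding its position, the blind forecast that the transition state would be central holds: the transition state is central.

What remains is the energy. A word on convention: what follows is electronic energy at M06-2X/def2-TZVP on geometries from B3LYP-D3(BJ)/def2-SVP in the gas phase wherever nothing else is named, with each barrier counted from the minimum at the reactant end of the path. The fragmentation has a reaction energy of 23.2 kcal/mol in electronic energy between the minima at the two ends of the path at M06-2X/def2-TZVP//B3LYP-D3(BJ)/def2-SVP in the gas phase. The climb to the four-membered saddle point comes out as a 75.0 kcal/mol barrier in electronic energy above the minimum at the reactant end of the path at M06-2X/def2-TZVP//B3LYP-D3(BJ)/def2-SVP in the gas phase. Against that figure, the blind forecast of 68.0 kcal/mol for the barrier in electronic energy above the minimum at the reactant end of the path at M06-2X/def2-TZVP//B3LYP-D3(BJ)/def2-SVP in the gas phase came out 7.0 kcal/mol too low.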